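`F/[CH:8]=[CH:9]/[CH:4]=[CH:2]/COC/[CH:5]=[CH:7]/Cl`

C8 bears a fluorine atom and is doubly bonded to C9, and C9 is joined to C4, which is doubly bonded to C2. C7 bears a chlorine atom and is doubly bonded to C5. A tether of a methylene group, an ether oxygen and a second methylene group links C2 to C5. The reaction as drawn is `F/[CH:8]=[CH:9]/[CH:4]=[CH:2]/COC/[CH:5]=[CH:7]/Cl>>F[C@H:8]1[CH:9]=[CH:4][C@H:2]2COC[C@@H:5]2[C@H:7]1Cl`. The step drawn here, read from left to right, is an intramolecular Diels-Alder reaction. C8-C7 and C2-C5 form as new bonds. C9-C4 rises to a double bond. C8-C9, C4-C2 and C7-C5 each drop to a single bond. The drawn product holds a six-membered carbon ring fused to a five-membered ring with one oxygen atom. The transition state studied here has a trans ring fusion.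

The forecaster thought that neither the diene chain nor the chlorine-bearing double bond was strongly activated. It reasoned that the fluorine on C8 would deactivate mildly. The barrier should then be that of an unactivated reaction helped by its tether. The trans fusion was expected to add a little to it. The tether should pull C2 and C5 together before C8 and C7 could meet. The forecaster reasoned that the halogens on C8 and C7 would resist close approach. The forecaster inferred that C2-C5 would change before C8-C7. It judged this offset too mild to create an intermediate, and it expected a path in one stage. The forecaster assumed that the reaction would release only a moderate energy. It concluded that the transition state would be central.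

For the calculation, here the level is B3LYP-D3(BJ)/def2-SVP in the gas phase, energies are told in electronic energy and a barrier is measured from the minimum at the reactant end of the path, save where something else is named. Charges are IAO charges and bond orders are Wiberg bond orders in the IAO basis. Where on the path does the transition state lie? The transition state comes at 45% of the stretch of the path in which the bonds change. The bonds to look at there are C8-C7 and C2-C5. 45% into the stretch of the path in which the bonds change, the electronic energy at B3LYP-D3(BJ)/def2-SVP in the gas phase stands at 22.0 kcal/mol above the minimum at the reactant end of the path; C8-C7 is 2.34 Å long (bond order 0.31), C2-C5 is 2.16 Å long (0.36). On its position, the blind forecast that the transition state would be central does not hold: at the transition state the two forming bonds stand, on average, at 35% of their change in bond order; under 40% counts as early and over 60% as late, so it is early; the per cent of the stretch measures something else, the place on the way. The calculation gives a 25.7 kcal/mol barrier at ωB97M-V/def2-TZVP//B3LYP-D3(BJ)/def2-SVP in the gas phase, in electronic energy, above the minimum at the reactant end of the path. The path itself carries a 22.0 kcal/mol barrier at B3LYP-D3(BJ)/def2-SVP in the gas phase, in electronic energy, above the minimum at the reactant end of the path. The blind forecast of 27.0 kcal/mol for the barrier in electronic energy above the minimum at the reactant end of the path at B3LYP-D3(BJ)/def2-SVP in the gas phase proved 5.0 kcal/mol too high.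

How far along the stretch does each forming bond reach its midpoint? C8-C7 is half changed at 56% of the stretch of the path in which the bonds change, and C2-C5 is half changed at 53% of that stretch. Concerning the sequence, the blind forecast that C2-C5 would change before C8-C7 along the path stays open: the calculation does not settle it. The forecast that the path would run in one stage holds: the path has a single stage.

Next, C8-C7 and C2-C5 are read once more. 74% into the stretch of the path in which the bonds change, the electronic energy at B3LYP-D3(BJ)/def2-SVP in the gas phase stands at 6.5 kcal/mol above the minimum at the reactant end of the path; C8-C7 is 2.03 Å long (bond order 0.71), C2-C5 is 1.84 Å long (0.77). The point at 74% of that stretch is not the path's end: its energy stands 36.3 kcal/mol above the minimum at the product end of the path. The step has a reaction energy of -29.8 kcal/mol at B3LYP-D3(BJ)/def2-SVP in the gas phase, in electronic energy, between the minima at the two ends of the path.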